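Let us begin with what the forecaster could see, and what not. It had the drawn structures, the list of bonds that change, the method and the medium. It had no energy, no length and no bond order from the calculation. You are in the same position for the next minute.

Here is the step: `O=C(CCO)[CH2:4][OH:5]>>[H][H].O=C(CCO)[CH:4]=[O:5]`. The reactant `O=C([CH2:4][OH:5])CCO` carries a hydroxyl group on C4, next to a ketone. What has to happen? C4-H4 breaks, O5-H5 breaks, and H4-H5 forms, so that dihydrogen leaves. C4-O5 rises to a double bond, which gives `[O:5]=[CH:4]C(=O)CCO`. The reacting atoms C4, H4, H5 and O5 form a ring of four atoms at the transition state.

How did the forecaster go on from there? The forecaster reasoned that a four-centre loss of dihydrogen is disfavoured by orbital symmetry and by the tight angles of such a ring. It therefore expected a very high barrier. The forecaster thought that the neighbouring ketone would weaken C4-H4 somewhat and would bring the barrier down a little against a plain primary alcohol. The hydroxyethyl chain was thought to be too remote to count. On the geometry, the forecaster argued that C4-H4 should be strongly stretched, since H4 would be handed to another hydrogen and not to a heavy atom. It expected the new H4-H5 contact to be short already, close to its length in free dihydrogen. The forecaster concluded that the transition state would lie late on the path, since the hydrogen molecule should be largely made by then.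

Now to the calculation, geometry to start with. The optimised saddle point has H4-H5 measuring 1.02 Å at the transition state. The forecast of 0.95 Å for H4-H5 is 0.07 Å shorter than the calculated value and counts as a hit. What about the bond from carbon to hydrogen? It starts with C4-H4 measuring 1.11 Å at the reactant end of the path, and the saddle point shows C4-H4 measuring 1.47 Å at the transition state. On this length, the forecast of 1.55 Å for C4-H4 is 0.08 Å longer than the calculated value and counts as a hit.

How high is the saddle point? A word on conventions before the energy: barriers are counted from the minimum at the reactant end of the path; unless something else is named they are given in electronic energy, in the gas phase, at B3LYP-D3(BJ)/def2-SVP. The calculation gives a barrier of 99.8 kcal/mol in electronic energy above the minimum at the reactant end of the path at B3LYP-D3(BJ)/def2-SVP in the gas phase. The blind forecast of 82.0 kcal/mol for the barrier in electronic energy above the minimum at the reactant end of the path at B3LYP-D3(BJ)/def2-SVP in the gas phase lies 17.8 kcal/mol under the calculated value.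

Where on the path does the saddle point sit? You need bond orders for that, and the charges are IAO charges and the bond orders are of Wiberg's kind, in the IAO basis. In these terms, H4-H5 has covered 25% of the way to its product bond order at the transition state. Next, C4-H4 has covered 59% of the way to its product bond order, and O5-H5 has covered 81% of the way to its product bond order. The three forming and breaking bonds have made 55% of their change in bond order on average. As to the position, the blind forecast that the transition state would be late does not hold: this is a central transition state.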